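Same two starting structures, two ways to join them, and the difference between the paths is only which end meets which carbon. One partner is the three-nitrogen chain `C/[N:2]=[N+:9](\C)[N-:7]C(=O)C(F)(F)F`. N2 carries a methyl group, N9 carries a methyl group and the formal positive charge, and N7 carries the formal negative charge and the trifluoroacetyl group. The other partner is the alkyne `CO[C:3]#[C:6]C`, where C3 carries the methoxy group and C6 carries a methyl group.

The two chain ends, N2 and N7, each have to bond to one alkyne carbon, and that closes a five-membered ring with N9 in the middle of the three nitrogens. Path 1 pairs N2 with C6 and N7 with C3: `C/[N:2]=[N+:9](\C)[N-:7]C(=O)C(F)(F)F.CO[C:3]#[C:6]C>>CO[C:3]1=[C:6](C)[N:2](C)[N:9](C)[N:7]1C(=O)C(F)(F)F`. Path 2 swaps the partners and pairs N2 with C3 and N7 with C6: `C/[N:2]=[N+:9](\C)[N-:7]C(=O)C(F)(F)F.CO[C:3]#[C:6]C>>CO[C:3]1=[C:6](C)[N:7](C(=O)C(F)(F)F)[N:9](C)[N:2]1C`. On either path, two bonds form, the triple bond of the alkyne becomes a double bond, and N2-N9 drops to a single bond. For a chemist holding the product, the difference is easy to state. The methoxy carbon sits next to the acylated nitrogen in the ring from path 1, and next to the methylated nitrogen N2 in the ring from path 2.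

To follow these bonds I use bond orders: the bond orders are of Wiberg's kind, in the IAO basis, at B3LYP-D3(BJ)/def2-SVP. What share of its change has each new bond made at each transition state? How high is each barrier? Can the calculation separate the two paths?

At each transition state the reacting atoms form a ring of five atoms. Take the pairing of path 1 now. N2-C6 stands at 32% of its change in bond order at the transition state of path 1, and N7-C3 stands at 23% of its change in bond order. Now the swapped pairing. N2-C3 stands at 34% of its change in bond order at the transition state of path 2, and N7-C6 stands at 27% of its change in bond order. Set side by side, the two paths are about the same in the mean share of their change in bond order that the two forming bonds have made and the synchronicity, all at the transition state. As for the position on the path, the transition state is early in both paths.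

Next comes the energy needed to reach these structures. For all energies here, the level is ωB97M-V/def2-TZVP//B3LYP-D3(BJ)/def2-SVP in the gas phase and the energies are given in electronic energy, unless something else is named; a barrier is counted from the separated molecules. Each path has its barrier, and the barrier in electronic energy above the separated molecules at ωB97M-V/def2-TZVP//B3LYP-D3(BJ)/def2-SVP in the gas phase on path 1, 12.6 kcal/mol, and that on path 2, 12.9 kcal/mol, are about the same. Can the choice of ring be called from these two heights? The barrier in electronic energy above the separated molecules at ωB97M-V/def2-TZVP//B3LYP-D3(BJ)/def2-SVP in the gas phase of path 2 and that of path 1 lie 0.3 kcal/mol apart, which counts as about the same, and path 1 and path 2 lie too close to name a winner.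

What about the finished rings, with the methoxy carbon on different nitrogens? The reaction energy in electronic energy between the separate, relaxed molecules of the two sides at ωB97M-V/def2-TZVP//B3LYP-D3(BJ)/def2-SVP in the gas phase on path 1, -68.9 kcal/mol, and that on path 2, -69.8 kcal/mol, are about the same. Finally, the two barriers once more, with the method used for the geometries: the barrier in electronic energy above the separated molecules at B3LYP-D3(BJ)/def2-SVP in the gas phase on path 1, 4.9 kcal/mol, and that on path 2, 5.4 kcal/mol, are about the same.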